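I begin with the bonds, and I read them off the drawn step: `FC(F)[C:6]#[N+:7][CH2-:5].[CH2:4]=[O:8]>>FC(F)[C:6]1=[N:7][CH2:5][O:8][CH2:4]1`. C6-C4 has to form. C5-O8 has to form. That makes two new bonds, and the drawing has no bond that breaks outright. C4-O8 drops to a single bond.

I check the reacting atoms one by one. C5 is the methylene end and carries the formal minus charge. N7 carries the formal plus charge and is bonded to both C5 and C6. C6 bears the difluoromethyl group. In formaldehyde, C4 is the carbon and O8 the oxygen. I pair them up. C6 takes C4. C5 takes O8. Now I walk round the product: C6, N7, C5, O8, C4, and back to C6. That is a five-membered ring, and the formal charges are gone from it. The triple bond of the reactant is a double bond in the ring.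

The step drawn here, read from left to right, is a 1,3-dipolar cycloaddition of a nitrile ylide to a carbonyl group.

I settle the method next. The saddle point and the minima on both sides were optimised at B3LYP-D3(BJ)/def2-SVP. Every other level here is a single point on those geometries. Three questions stay open. How high is the barrier at the level of the geometry? What does each single point give for this same saddle point? How far does each of those values stand from the geometry's own one?

I fix the convention: the level is B3LYP-D3(BJ)/def2-SVP in the gas phase, the energies are given in electronic energy and a barrier is counted from the complex of the two partners, unless something else is named. I take the geometry's own level to begin with, and the calculation gives a barrier that comes to 3.7 kcal/mol above the complex of the two partners, in electronic energy at B3LYP-D3(BJ)/def2-SVP in the gas phase. I take the single points next, one basis set after the other. The first returns a barrier that comes to 4.6 kcal/mol above the complex of the two partners, in electronic energy at ωB97X-D/def2-SVP//B3LYP-D3(BJ)/def2-SVP in the gas phase. The second returns a barrier that comes to 5.0 kcal/mol above the complex of the two partners, in electronic energy at ωB97X-D/6-311+G(d,p)//B3LYP-D3(BJ)/def2-SVP in the gas phase.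

I turn to the two ends of the path now. For the geometry's own level I write down a -55.8 kcal/mol reaction energy between the minima at the two ends of the path, in electronic energy at B3LYP-D3(BJ)/def2-SVP in the gas phase. The first single point returns a -63.6 kcal/mol reaction energy between the minima at the two ends of the path, in electronic energy at ωB97X-D/def2-SVP//B3LYP-D3(BJ)/def2-SVP in the gas phase. The second brings a -60.4 kcal/mol reaction energy between the minima at the two ends of the path, in electronic energy at ωB97X-D/6-311+G(d,p)//B3LYP-D3(BJ)/def2-SVP in the gas phase.

Last come the differences in the barrier, in the same order of levels, each taken against the geometry's own level. For the first single point, from B3LYP-D3(BJ)/def2-SVP to ωB97X-D/def2-SVP//B3LYP-D3(BJ)/def2-SVP the barrier, counted from the complex of the two partners, moves by 0.9 kcal/mol: the two values count as about the same; both barriers are in electronic energy in the gas phase. For the second, from B3LYP-D3(BJ)/def2-SVP to ωB97X-D/6-311+G(d,p)//B3LYP-D3(BJ)/def2-SVP the barrier, counted from the complex of the two partners, rises by 1.3 kcal/mol; both barriers are in electronic energy in the gas phase.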